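`[H]/N=[CH:9]/[CH3:1].C=C[N:5]=[CH2:6]`

Notes to self on a pair of double hydrogen transfers. The donor is the same in both members: `[H]/N=[CH:9]/[CH3:1]`, with the methyl carbon C1 bonded to the imine carbon C9. C1 bears H1, and C9 bears H9. The acceptor is a methylene imine, C6 double-bonded to N5, and the only thing that varies is the group on N5: vinyl in `C=C[N:5]=[CH2:6]`, 1-methylhydrazinyl in `CN(N)[N:5]=[CH2:6]`. The varied group thus sits directly on an atom that gains a bond, and one atom away from C6. In the vinyl case N5 is attached to a carbon of a carbon-carbon double bond; in the other case N5 is attached to a nitrogen that itself bears a methyl group and an amino group.

The bookkeeping is read off the drawn reaction `[H]/N=[CH:9]/[CH3:1].C=C[N:5]=[CH2:6]>>N=[C:9]=[CH2:1].C=C[NH:5][CH3:6]`. C1-H1 breaks and C9-H9 breaks on the donor. H1-C6 forms and H9-N5 forms on the acceptor. C1-C9 rises to a double bond, and C6-N5 drops to a single bond. The reacting atoms form a ring of six atoms at the transition state.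

What would one guess without numbers? The forecaster reasoned that the nitrogen next to N5 would feed its lone pair into the imine double bond, that this would stabilise the reactant, and that it would leave C6 with little appetite for a hydride-like H1. It also expected repulsion between the neighbouring lone pairs and the density growing on N5 at the transition state. The forecaster thought the vinyl group would be a weaker donor, that C6 would stay electrophilic, and that the vinyl group could spread out negative charge building on N5. The forecaster expected the vinyl member to have the lower barrier by a moderate margin.

Conventions for the energies: barriers are counted from the separate reactants, each as the data set optimised it on its own; unless something else is named they are given in electronic energy, in the gas phase, at B3LYP-D3/TZVP. The energies are the RGD1 data set's own, at B3LYP-D3/TZVP; the set assigned each saddle point to its reaction with a trained classifier and reports no path followed from any of them at a DFT level; bond orders and charges are ours, at B3LYP-D3(BJ)/def2-SVP on the data set's geometries. On which member has what: the blind forecast that the vinyl member would have the lower barrier holds: the barrier in electronic energy at B3LYP-D3/TZVP in the gas phase (above the separate reactants, each as the data set optimised it on its own) for the 1-methylhydrazinyl member, 60.2 kcal/mol, is higher than that for the vinyl member, 56.3 kcal/mol. As for the size of the gap, the blind forecast of 3.0 kcal/mol for the gap by which the vinyl member would lie below the other, both barriers taken in electronic energy at B3LYP-D3/TZVP in the gas phase (above the separate reactants, each as the data set optimised it on its own), came out 0.9 kcal/mol too small, which counts as a hit. Stated as a plain difference, the barrier in electronic energy at B3LYP-D3/TZVP in the gas phase (above the separate reactants, each as the data set optimised it on its own) of the 1-methylhydrazinyl member lies 3.9 kcal/mol above that of the vinyl member.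

Now the two transition states, bond by bond. For what follows, bond orders are Wiberg bond orders in the IAO basis, at B3LYP-D3(BJ)/def2-SVP on the data set's geometries. The group stands on N5. The bond to ask about at that atom is the new one to H9: the share of its change in bond order that H9-N5 has made at the transition state of the vinyl member, 72%, is larger than the share of its change in bond order that N5-H9 has made at the transition state of the 1-methylhydrazinyl member, 52%. Its counterpart on the donor side is C9-H9, where the share of its change in bond order that C9-H9 has made at the transition state of the 1-methylhydrazinyl member, 51%, is smaller than that at the transition state of the vinyl member, 72%. At the other corner of the acceptor, the share of its change in bond order that H1-C6 has made at the transition state of the vinyl member, 38%, is smaller than the share of its change in bond order that C6-H1 has made at the transition state of the 1-methylhydrazinyl member, 61%. Within the vinyl member alone, at the transition state of the vinyl member, H9-N5 is further along than H1-C6, and C9-H9 is further along than C1-H1 at the transition state of the vinyl member. On evenness of the four changes, the synchronicity at the transition state of the 1-methylhydrazinyl member, 0.95, is larger than that at the transition state of the vinyl member, 0.80. Averaged over the four bonds, the mean share of their change in bond order that the four forming and breaking bonds have made at the transition state of the vinyl member, 55%, and that at the transition state of the 1-methylhydrazinyl member, 56%, are about the same, and the transition state is central in both members. For the two product sides, the reaction energy in electronic energy at B3LYP-D3/TZVP in the gas phase (between the molecules of the two sides, each as the data set optimised it on its own) for the vinyl member, 4.7 kcal/mol, is lower than that for the 1-methylhydrazinyl member, 13.8 kcal/mol.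

That leaves the methyl hydrogen's old bond. How far has C1-H1 changed in each member, set against the barrier?

In this pair the lower barrier in electronic energy at B3LYP-D3/TZVP in the gas phase goes with the smaller share of its change in bond order that C1-H1 has made at the transition state.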